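Let us start with what is on the board: `CO[C:1](=[S:6])[O:5][c:8]1ccc(C2CCC2)cc1>>CO[C:1]([S:6][c:8]1ccc(C2CCC2)cc1)=[O:5]`. On the left, C1 carries three things: a methoxy group, a double bond to S6 and a single bond to O5. O5 joins C1 to C8, a carbon of a benzene ring. Para to C8, that ring bears a cyclobutyl group. On the right, the same ring hangs on S6, and C1 holds O5 by a double bond. The methoxy group stays on C1 on both sides. Reading the two sides against each other, we see C8-S6 form and C8-O5 break. O5-C1 rises to a double bond, and C1-S6 drops to a single bond.

As drawn, from left to right, this step is a 1,3 shift of an aryl group from oxygen to sulfur in O-aryl thiono compounds.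

Now, what do we want to know about the one saddle point between these structures? How high does it stand above the reactant? Which number do we write down, when one saddle point can be quoted as several? How far apart do those numbers stand when we keep the structures and change the level? And where does the step end?

Let us fix our terms before we write an energy on the board: unless something else is named, barriers are counted from the reactant at its lowest located minimum and given in electronic energy, in the gas phase, at ωB97M-V/def2-TZVP//B3LYP-D3(BJ)/def2-SVP. For our saddle point, the calculation gives a barrier of 46.1 kcal/mol in electronic energy above the reactant at its lowest located minimum at ωB97M-V/def2-TZVP//B3LYP-D3(BJ)/def2-SVP in the gas phase.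

Now we keep the geometries and turn to the other levels. One set of structures, the saddle point and the minima on both sides as optimised at B3LYP-D3(BJ)/def2-SVP, gives a barrier in electronic energy above the reactant at its lowest located minimum in the gas phase of 44.4 kcal/mol at B3LYP-D3(BJ)/def2-SVP, 49.4 kcal/mol at M06-2X/6-31G(d), 48.7 kcal/mol at ωB97X-D/def2-SVP and 46.1 kcal/mol at ωB97M-V/def2-TZVP.

Each of these can be set against the level that produced the geometries, so let us take the shifts in turn. In electronic energy in the gas phase, the change from B3LYP-D3(BJ)/def2-SVP to M06-2X/6-31G(d)//B3LYP-D3(BJ)/def2-SVP raises the barrier, counted from the reactant at its lowest located minimum, by 5.0 kcal/mol. Alongside it, in electronic energy in the gas phase, the change from B3LYP-D3(BJ)/def2-SVP to ωB97X-D/def2-SVP//B3LYP-D3(BJ)/def2-SVP raises the barrier, counted from the reactant at its lowest located minimum, by 4.3 kcal/mol.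

That leaves the far end of the path, where the aryl group sits on sulfur. The step shows a reaction energy that comes to -16.7 kcal/mol in electronic energy between the minima at the two ends of the path at B3LYP-D3(BJ)/def2-SVP in the gas phase. The path ends with a reaction energy that comes to -18.7 kcal/mol in electronic energy between the minima at the two ends of the path at ωB97M-V/def2-TZVP//B3LYP-D3(BJ)/def2-SVP in the gas phase.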